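The two paths share their starting molecules, the size of their ring and the kinds of change they make; they differ in one thing, the pairing of the atoms. One starting molecule, `C/[N:8]=[N+:5](\C)[N-:3]C(=O)C(F)(F)F`, is an open chain of three nitrogens, N8, N5 and N3. N8 carries a methyl group and is drawn with a double bond to N5. N5 carries the second methyl group and the formal positive charge. N3 carries the formal negative charge and the trifluoroacetyl group. The other molecule, `[CH:4]#[C:7]CC#N`, is a terminal alkyne: C4 bears the hydrogen, and C7 bears a methylene group that links it to the cyano group.

The two ends of the nitrogen chain, N8 and N3, each bond to one alkyne carbon, and the two carbons can be met in two ways. Path 2, `C/[N:8]=[N+:5](\C)[N-:3]C(=O)C(F)(F)F.N#CC[C:7]#[CH:4]>>C[N:8]1[N:5](C)[N:3](C(=O)C(F)(F)F)[CH:4]=[C:7]1CC#N`, joins N8 to C7 and N3 to C4. N8-C7 forms and N3-C4 forms, giving `C[N:8]1[C:7](CC#N)=[CH:4][N:3](C(=O)C(F)(F)F)[N:5]1C`, in which the ring carbon with the cyanomethyl chain stands next to the methyl-bearing N8, and the ring carbon with the hydrogen stands next to the trifluoroacetyl-bearing N3. Path 1, `C/[N:8]=[N+:5](\C)[N-:3]C(=O)C(F)(F)F.N#CC[C:7]#[CH:4]>>C[N:8]1[N:5](C)[N:3](C(=O)C(F)(F)F)[C:7](CC#N)=[CH:4]1`, pairs the atoms the other way. N8-C4 forms and N3-C7 forms, giving `C[N:8]1[CH:4]=[C:7](CC#N)[N:3](C(=O)C(F)(F)F)[N:5]1C`, in which the cyanomethyl chain stands on the ring carbon next to N3.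

The rest of the drawing is common to both. Each product is a five-membered ring of three nitrogens and two carbons, with N5 between N8 and N3. N8-N5 drops to a single bond. C7-C4, drawn triple in the alkyne, is drawn double in the ring. Every atom of both molecules stays in the product, and the chain of three nitrogens stays unbroken. At either transition state the reacting atoms form a ring of five atoms.

Several questions stand open. How far have the new bonds come at each transition state? Does swapping the pairing let one new bond run ahead of the other? How high is each barrier, and how do the two products compare?

The bonds can be followed through their bond orders: by bond order is meant the Wiberg bond order in the IAO basis, at B3LYP-D3(BJ)/def2-SVP. Take path 2 to begin with: N8-C7 stands at 30% of its change in bond order at the transition state of path 2, and N3-C4 stands at 33% of its change in bond order. Does either new bond run ahead there? At the transition state of path 2, N3-C4 and N8-C7 are about equally far along. Path 1 comes next: N8-C4 stands at 34% of its change in bond order at the transition state of path 1, and N3-C7 stands at 29% of its change in bond order. The same question applies to this pairing. At the transition state of path 1, N8-C4 and N3-C7 are about equally far along.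

Where do these saddle points stand on the way from the open molecules to the rings? The transition state is early in both paths. Side by side, the two paths are about the same in the mean share of their change in bond order that the two forming bonds have made and the synchronicity, all at the transition state.

The remaining questions concern energies. Unless something else is named, an energy here is an electronic energy at ωB97M-V/def2-TZVP on geometries from B3LYP-D3(BJ)/def2-SVP in the gas phase, and a barrier is counted from the separated molecules. The two saddle points can now be placed on one scale. Going from path 1 to path 2 raises the barrier in electronic energy above the separated molecules at ωB97M-V/def2-TZVP//B3LYP-D3(BJ)/def2-SVP in the gas phase by 2.1 kcal/mol, from 8.7 kcal/mol to 10.8 kcal/mol. With both barriers in view, path 1 is favoured over path 2, of the paths computed.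

What do the two rings, with their different places for the cyanomethyl chain, come to against the starting molecules? The reaction energy in electronic energy between the separate, relaxed molecules of the two sides at ωB97M-V/def2-TZVP//B3LYP-D3(BJ)/def2-SVP in the gas phase on path 2, -62.8 kcal/mol, is higher than that on path 1, -64.8 kcal/mol.

The two saddle points can also be set side by side with the energies from the geometry optimisation itself: the barrier in electronic energy above the separated molecules at B3LYP-D3(BJ)/def2-SVP in the gas phase on path 2, 4.6 kcal/mol, is higher than that on path 1, 2.1 kcal/mol.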